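In `[N-:9]=[N+:4]=[O:3].CC(=O)N(C)C[C:6]#[CH:7]>>CC(=O)N(C)C[c:6]1[n:9][n:4][o:3][cH:7]1`, the alkyne carbon C6 carries a methylene group, and that methylene leads to an amide nitrogen bearing a methyl group and an acetyl group, while the alkyne carbon C7 at the chain end carries a single hydrogen. As drawn, from left to right, this step is a 1,3-dipolar cycloaddition of nitrous oxide to an alkyne. The other molecule is an open chain of three atoms: N9 at one end with a formal negative charge, N4 in the middle with a formal positive charge, and O3 at the other end, with a double bond drawn between each neighbouring pair. The ends of this chain bond to the two alkyne carbons, and two new bonds form: O3-C7 joins the oxygen to the carbon with the hydrogen, and N9-C6 joins the terminal nitrogen to the carbon with the side chain. C7-C6 is drawn triple in the alkyne, and O3-N4 and N4-N9 are drawn double in the chain; all three become bonds of a new five-membered ring of two carbons, two nitrogens and one oxygen. In that ring the formal charges on N9 and N4 are gone, C7 bears O3 and its hydrogen, and C6 bears N9 and the methylene group. In this class two molecules meet at the saddle point; its barriers here are measured from the separated molecules, at B3LYP-D3(BJ)/def2-SVP, on that level's own geometries and harmonic frequencies, each gas ideal at 1 atm, 298.15 K. Zero-point energy, thermal enthalpy and entropy all change on the way up; the first two changes, and minus the temperature times the third, make the electronic barrier a free energy of activation. For this step the calculation gives 22.2 kcal/mol in electronic energy and 33.2 kcal/mol in free energy: its correction is +11.0 kcal/mol. +11.0 kcal/mol is the entropy term by itself: where two molecules moved and turned freely, one unit does so at the saddle point, and the rest has become vibration. +11.0 kcal/mol is the median correction over 119 of the class's steps, and +10.5 kcal/mol to +12.3 kcal/mol holds four in five of them; the step told here lies inside that range. The rule to carry over: electronic barrier plus 11.0 kcal/mol gives the barrier in free energy, within 1.3 kcal/mol for at least four in five counted steps. Here: 33.2 kcal/mol by the sum, 33.2 kcal/mol by the calculation: 0.0 kcal/mol apart, inside the margin.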